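`COC(=O)[C:8]1=[C:5](C)[CH2:2][S@@:3](=O)[O:4][CH2:1]1>>COC(=O)[C:8]([C:5](C)=[CH2:2])=[CH2:1].O=[S:3]=[O:4]`

`CCOC(=O)[C:8]1=[C:5](C)[CH2:2][S@@:3](=O)[O:4][CH2:1]1>>CCOC(=O)[C:8]([C:5](C)=[CH2:2])=[CH2:1].O=[S:3]=[O:4]`

Each of the two reactions drawn here, read from left to right, is a retro-hetero-Diels-Alder loss of sulfur dioxide from a sultine to a diene.

The one change: the ester group on C8 ends in a methyl on its oxygen in the methoxycarbonyl member and in an ethyl there in the ethoxycarbonyl member. Every other atom of the two drawings is the same. Each reactant is a sultine, a six-membered ring running C1, O4, S3, C2, C5, C8, with a double bond between C5 and C8. S3 carries a second oxygen outside the ring, C5 carries a methyl group, and C1 and C2 are ring methylenes.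

In both members two bonds break: C2-S3 and C1-O4. No bond forms between atoms that were apart. Of the ring bonds that stay, C2-C5 rises to a double bond, C8-C1 rises to a double bond, O4-S3 rises to a double bond, and C5-C8 drops to a single bond. The changed group sits directly on C8: this carbon holds neither breaking bond, but both of its ring bonds change order. The atoms that differ lie beyond the carbonyl carbon and the ester oxygen. The products are sulfur dioxide, built from S3, O4 and the outer oxygen, and a diene with methylene ends C1 and C2, the methyl group on C5 and the member's ester on C8.

Which barrier is the lower is said only for gaps over 1.0 kcal/mol; the geometries come from B3LYP-D3(BJ)/def2-SVP for both kinds of energy, the harmonic frequencies from the same level; the numbers compared are barriers at B3LYP-D3(BJ)/def2-SVP in the gas phase; the two barriers have the same kind of zero: the reactant at its lowest located minimum; to get the zero-point-corrected energy, the harmonic vibrations' zero-point energy is added to the electronic energy.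

The methoxycarbonyl member comes to a barrier of 17.4 kcal/mol in electronic energy, the ethoxycarbonyl member to one of 19.1 kcal/mol; the methoxycarbonyl member's is the lower by 1.7 kcal/mol.

In the zero-point-corrected energy the barrier is 15.7 kcal/mol for the methoxycarbonyl member and 17.3 kcal/mol for the ethoxycarbonyl member: the two lie 1.6 kcal/mol apart, and the methoxycarbonyl member has the lower barrier.

The change from electronic energy to the zero-point-corrected energy moves the methoxycarbonyl member's barrier by -1.7 kcal/mol and the ethoxycarbonyl member's by -1.8 kcal/mol: the gap (the ethoxycarbonyl member's barrier less the methoxycarbonyl member's) goes from +1.7 kcal/mol to +1.6 kcal/mol and so moves by 0.1 kcal/mol.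

Taking the counted pairs of the class together, 306 pairs of 266 reactions, a barrier's move has a median size of 1.7 kcal/mol, a gap's move one of 0.1 kcal/mol, and eight of ten gaps move by no more than 0.2 kcal/mol; taken over the 158 pairs whose gap is called in electronic energy: the same order in the zero-point-corrected energy in 156, the other order in none, too close to call in 2; this pair is one of those counted.

Where a further pair of the class comes in, the gap in the zero-point-corrected energy is estimated as the gap in electronic energy, plus or minus 0.2 kcal/mol in eight cases of ten; against a gap's 0.1 kcal/mol, a barrier's own median move is 1.7 kcal/mol: twice as much or more; what is counted is what the change of the kind of energy does to a pair's gap, not the error of the harmonic treatment.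

The gap of this pair moves by 0.1 kcal/mol, which lies within the 0.2 kcal/mol that covers eight cases of ten; the order of the two holds, with the methoxycarbonyl member the lower in electronic energy as in the zero-point-corrected energy.

How often such an estimate holds was counted on some computed cases of the class; for further cases it may hold less often.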